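We start with the bonds that have to change in `CC(C)[C:3](/[CH:2]=[CH:4]\[CH:10]=[CH:8]/[C:5](C)=[CH2:6])=[CH2:9]>>CC(C)/[C:3]1=[CH:2]/[CH:4]=[CH:10]\[CH:8]=[C:5](\C)[CH2:6][CH2:9]1`. C6-C9 forms, and nothing in the drawing breaks outright. C6-C5, C8-C10, C4-C2 and C3-C9 each drop to a single bond, and C5-C8, C10-C4 and C2-C3 each rise to a double bond. The ring that closes holds eight carbons. Next to the two reacting ends, C5 bears a methyl group and C3 bears an isopropyl group. The step drawn here, read from left to right, is an 8 pi electrocyclic ring closure of an octatetraene. The overall barrier would be counted from the lowest conformer of the tetraene; the reactant end of the computed path is a coiled form of the chain that lies above that conformer, so a height counted from that end is smaller and is not the overall barrier of the reaction.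

So let us put our questions on the board. How close are C6 and C9 at the saddle point? The optimised transition state has a C6-C9 distance of 2.33 Å at the transition state, and the ring in its finished form has a C6-C9 distance of 1.57 Å at the product end of the path. How far has each bond travelled by then? A word on terms here: the charges are IAO charges and the bond orders are of Wiberg's kind, in the IAO basis, at B3LYP-D3(BJ)/def2-SVP. For the new bond, C6-C9 stands at 27% of its change in bond order at the transition state, with a C6-C9 bond order of 0.29.

What about the double bonds we drew in the chain? There we read a C6-C5 bond order of 1.53, a C8-C10 bond order of 1.53 and a C4-C2 bond order of 1.53. At the far end of the chain we find a C3-C9 bond order of 1.54. And the three links that are on their way to becoming double bonds? They stand at a C5-C8 bond order of 1.29, a C10-C4 bond order of 1.32 and a C2-C3 bond order of 1.29.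

The two ends carry different neighbours, so does one end of the new bond give electrons to the other? We look at each end in turn. One end has a charge of -0.27 e on C6 at the reactant end of the path and a charge of -0.25 e on C6 at the transition state. Its partner has a charge of -0.27 e on C9 at the reactant end of the path and a charge of -0.25 e on C9 at the transition state.

Where does that leave the saddle point between the two ends of the path? This is an early transition state, and the path runs in one stage.

Now we can turn to energies: unless the sentence names something else, read every energy as electronic energy at ωB97M-V/def2-TZVP on geometries from B3LYP-D3(BJ)/def2-SVP in the gas phase and every barrier as measured from the minimum at the reactant end of the path. How high is the climb on this path? We arrive at a barrier of 5.9 kcal/mol at ωB97M-V/def2-TZVP//B3LYP-D3(BJ)/def2-SVP in the gas phase, in electronic energy, above the minimum at the reactant end of the path. And where does the step end? The ring closes with a reaction energy of -21.7 kcal/mol at ωB97M-V/def2-TZVP//B3LYP-D3(BJ)/def2-SVP in the gas phase, in electronic energy, between the minima at the two ends of the path.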